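Two bonds have to break in `O=C(C(F)(F)F)[C@:8]12O[C@H:9]([CH:5]=[CH:3]1)[C:1](C(F)(F)F)=[C:2]2C(F)(F)F>>O=C(C(F)(F)F)[c:8]1o[cH:9][c:1](C(F)(F)F)[c:2]1C(F)(F)F.[CH:3]#[CH:5]`: C8-C3 and C9-C5, and none has to form. The atoms C3 and C5 leave as the alkyne, while C8, C9, C1 and C2 stay with the oxygen in the furan ring. As drawn, from left to right, this step is a retro-Diels-Alder loss of an alkyne from a 7-oxanorbornadiene to a furan.

What has to be known before anyone quotes a barrier for this step? Which kind of energy is meant? Which corrections have gone into it? From which point does the count begin? Each question has to be settled before a figure can mean anything.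

To fix the terms, unless something else is named, an energy here is an electronic energy at ωB97M-V/def2-TZVP on geometries from B3LYP-D3(BJ)/def2-SVP in the gas phase, and a barrier is counted from the reactant at its lowest located minimum. For the saddle point of this step, the calculation finds a 39.3 kcal/mol barrier in electronic energy above the reactant at its lowest located minimum at ωB97M-V/def2-TZVP//B3LYP-D3(BJ)/def2-SVP in the gas phase.

A sceptic asks next about the vibrations. Zero-point energy is the vibrational energy that a molecule keeps even in its lowest vibrational state. With that term included, the same saddle point stands at a 36.3 kcal/mol barrier in electronic energy with zero-point energy above the reactant at its lowest located minimum at ωB97M-V/def2-TZVP//B3LYP-D3(BJ)/def2-SVP in the gas phase. As a shift on its own, going from electronic energy to electronic energy with zero-point energy at B3LYP-D3(BJ)/def2-SVP in the gas phase lowers the barrier, counted from the reactant at its lowest located minimum, by 3.0 kcal/mol.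

What happens when thermal terms enter? Enthalpy gives a 36.9 kcal/mol barrier in enthalpy above the reactant at its lowest located minimum at ωB97M-V/def2-TZVP//B3LYP-D3(BJ)/def2-SVP in the gas phase. Its shift can be stated as well: going from electronic energy to enthalpy at B3LYP-D3(BJ)/def2-SVP in the gas phase lowers the barrier, counted from the reactant at its lowest located minimum, by 2.4 kcal/mol.

The next question concerns free energy. The harmonic treatment yields a 36.4 kcal/mol barrier in free energy (harmonic, 1 atm) above the reactant at its lowest located minimum at ωB97M-V/def2-TZVP//B3LYP-D3(BJ)/def2-SVP in the gas phase.

How much hangs on the low modes? Treated after Grimme, they give a 36.0 kcal/mol barrier in free energy (low modes after Grimme, 1 atm) above the reactant at its lowest located minimum at ωB97M-V/def2-TZVP//B3LYP-D3(BJ)/def2-SVP in the gas phase.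

And what of the standard state? The harmonic figure becomes a 36.4 kcal/mol barrier in free energy (harmonic, 1 M) above the reactant at its lowest located minimum at ωB97M-V/def2-TZVP//B3LYP-D3(BJ)/def2-SVP in the gas phase. The Grimme treatment there gives a 36.0 kcal/mol barrier in free energy (low modes after Grimme, 1 M) above the reactant at its lowest located minimum at ωB97M-V/def2-TZVP//B3LYP-D3(BJ)/def2-SVP in the gas phase.

The count still needs its starting point. The reactant is one molecule, so no pair of partners comes into the question. One further zero remains to be checked, the end of the path itself, and from there the calculation places a 39.3 kcal/mol barrier in electronic energy above the minimum at the reactant end of the path at ωB97M-V/def2-TZVP//B3LYP-D3(BJ)/def2-SVP in the gas phase.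

Where does the step lead, once the alkyne has gone?

The step has a reaction energy in electronic energy between the minima at the two ends of the path at B3LYP-D3(BJ)/def2-SVP in the gas phase that comes to 6.7 kcal/mol.

The step shows a reaction energy in electronic energy between the minima at the two ends of the path at ωB97M-V/def2-TZVP//B3LYP-D3(BJ)/def2-SVP in the gas phase that comes to 11.1 kcal/mol.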